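The two dienes differ at one position. In `C/[CH:3]=[CH:6]/[CH:9]=[CH:5]/OC` the methoxy group sits on C5, and in `C/[CH:3]=[CH:6]/[CH:9]=[CH:5]/Cl` a chlorine sits there. Each group is joined to C5 by a single bond, and C5 is a terminus of the diene, bound to C9 by a double bond as drawn. The shared partner is `N#C/[CH:7]=[CH:8]/Cl`, with the cyano group on C7 and a chlorine on C8. The change therefore stands directly on a reacting atom: C5-C7 forms at the varied carbon, and C3-C8 forms at the other end of the diene, where a methyl group stands in both members. In the same step C3-C6 and C9-C5 drop to single bonds, C6-C9 rises to a double bond and C8-C7 drops to a single bond. At the transition state the reacting atoms form a ring of six atoms, endo in both members.

From the structures alone one would look to the group on C5. The forecaster reasoned that the cyano group should leave the partner poor in electrons and that the diene would donate density into it. It reasoned that the oxygen lone pair of the methoxy group should push density through the diene and raise its donor orbital. It also expected that group to concentrate coefficient at C3, the terminus that bonds to C8. The forecaster judged that a chlorine on C5 would be a weak donor and should lower that orbital somewhat. It thought the chlorine would do little to polarize the termini. The forecaster concluded that the methoxy member would have the lower barrier, and it guessed a definite size for the gap.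

Barriers are counted from the separated molecules; unless something else is named they are given in electronic energy, in the gas phase, at ωB97M-V/def2-TZVP//B3LYP-D3(BJ)/def2-SVP. The blind forecast that the methoxy member would have the lower barrier holds: the barrier in electronic energy above the separated molecules at ωB97M-V/def2-TZVP//B3LYP-D3(BJ)/def2-SVP in the gas phase for the chloro member, 19.7 kcal/mol, is higher than that for the methoxy member, 17.7 kcal/mol. As to the size of the difference, the blind forecast of 5.0 kcal/mol for the gap by which the methoxy member would lie below the other, both barriers taken in electronic energy above the separated molecules at ωB97M-V/def2-TZVP//B3LYP-D3(BJ)/def2-SVP in the gas phase, came out 3.0 kcal/mol too large. On going from the methoxy member to the chloro member at C5, the barrier in electronic energy above the separated molecules at ωB97M-V/def2-TZVP//B3LYP-D3(BJ)/def2-SVP in the gas phase of the chloro member lies 2.0 kcal/mol above that of the methoxy member.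

The bond orders are of Wiberg's kind, in the IAO basis, at B3LYP-D3(BJ)/def2-SVP. The varied carbon points to C5-C7. At this bond, C5-C7 has made 28% of its change in bond order at the transition state of the methoxy member, and C5-C7 has made 33% of its change in bond order at the transition state of the chloro member. The bond at the other end of the diene is C3-C8. There, the share of its change in bond order that C3-C8 has made at the transition state of the chloro member, 40%, is smaller than that at the transition state of the methoxy member, 46%. Within the methoxy member, C3-C8 is further along than C5-C7 at the transition state of the methoxy member. Across the two forming bonds, the mean share of their change in bond order that the two forming bonds have made at the transition state of the methoxy member, 37%, and that at the transition state of the chloro member, 36%, are about the same. How evenly the two bonds change is another question, and the synchronicity at the transition state of the methoxy member, 0.76, is smaller than that at the transition state of the chloro member, 0.91. On the place of the saddle point along the path, the transition state is early in both members. At the end of the step, the reaction energy in electronic energy between the separate, relaxed molecules of the two sides at ωB97M-V/def2-TZVP//B3LYP-D3(BJ)/def2-SVP in the gas phase for the methoxy member, -42.4 kcal/mol, is higher than that for the chloro member, -45.6 kcal/mol. One comparison of the two barriers remains: the barrier in electronic energy above the separated molecules at B3LYP-D3(BJ)/def2-SVP in the gas phase for the chloro member, 13.1 kcal/mol, is higher than that for the methoxy member, 10.8 kcal/mol.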